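`O=C1CC[N+:1](=[CH2:3])[N-:8]1.COC(=O)C[C:4]#[CH:9]>>COC(=O)C[C:4]1=[CH:9][N:8]2C(=O)CC[N:1]2[CH2:3]1`

`O=C1CC[N+:1](=[CH2:3])[N-:8]1.Fc1c(F)c(F)c([C:4]#[CH:9])c(F)c1F>>O=C1CC[N:1]2[CH2:3][C:4](c3c(F)c(F)c(F)c(F)c3F)=[CH:9][N:8]12`

As drawn, from left to right, either reaction is a 1,3-dipolar cycloaddition of an azomethine imine to an alkyne.

The single change between the two structures is the group on C4 of the alkyne. In the (methoxycarbonyl)methyl member, C4 carries a methylene carbon, and that carbon bears a methyl ester. In the pentafluorophenyl member, C4 is bonded directly to a benzene ring whose five remaining ring positions each carry a fluorine atom. The other alkyne carbon, C9, bears one hydrogen in both members.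

The partner of either alkyne is the same molecule, a five-membered ring made up of N1, N8, two methylene carbons and a carbonyl carbon. N8 is bonded to the carbonyl carbon and carries the formal negative charge. N1 carries the formal positive charge and is joined by a double bond to C3, a methylene carbon outside the ring.

Two bonds form in each reaction: C3-C4 and N8-C9. As drawn, no bond breaks. C3-N1 drops to a single bond, and C4-C9, drawn triple in the alkyne, is drawn double in the product. The changed group therefore sits on C4, an atom that receives one of the new bonds.

Each product is a neutral bicycle of two five-membered rings sharing the nitrogen-nitrogen bond. The new ring consists of N1, C3, C4, C9 and N8, and the changed group remains on C4.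

The barriers are given in electronic energy, all of them at B3LYP-D3(BJ)/def2-SVP; at 1.0 kcal/mol or less a gap counts as too close to call; a barrier means, for both members, the height above the separated molecules; the geometries come from the gas phase for both media.

In the gas phase the barrier is 2.7 kcal/mol for the (methoxycarbonyl)methyl member and 3.2 kcal/mol for the pentafluorophenyl member; at 0.5 kcal/mol apart the two are too close to call.

In a conductor-like polarizable continuum model of acetonitrile one finds a barrier of 10.3 kcal/mol for the (methoxycarbonyl)methyl member and of 9.2 kcal/mol for the pentafluorophenyl member: the pentafluorophenyl member has the lower barrier, by 1.1 kcal/mol.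

With the change of medium the (methoxycarbonyl)methyl member's barrier moves by +7.6 kcal/mol and the pentafluorophenyl member's by +6.0 kcal/mol; the gap between the two, counted as the pentafluorophenyl member's barrier less the (methoxycarbonyl)methyl member's, changes from +0.5 kcal/mol to -1.1 kcal/mol, by 1.6 kcal/mol.

With 150 pairs of 171 reactions of this class counted, the same change of medium moves a barrier by 3.3 kcal/mol in the median and a pair's gap by 0.6 kcal/mol, sizes without sign; eight of ten gaps move by 1.2 kcal/mol or less; where the gap is called in the gas phase, in 104 pairs, the order holds in the conductor-like model of acetonitrile in 83, turns in none and is too close to call in 21; the class's count takes in this pair too.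

For a further pair of this class, carry the gap over from the gas phase to the conductor-like model of acetonitrile unchanged and allow 1.2 kcal/mol, which covers eight cases of ten; a barrier by itself moves by 3.3 kcal/mol in the median, at least twice as far as a gap (0.6 kcal/mol); what is counted is what the change of medium does to a pair's gap, not the error of the continuum model.

This pair's gap moves by 1.6 kcal/mol, beyond the allowance of 1.2 kcal/mol; and an order that cannot be called in the gas phase is called in the conductor-like model of acetonitrile: the lower barrier is the pentafluorophenyl member's.

How often such an estimate holds was counted on some computed cases of the class; for further cases it may hold less often.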